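How high is the barrier that carries this ring out of its starting shape? The case in hand is `c1(N[C:8](=[O:4])[N:2]2[CH2:1][CH2:3][N:5]([CH2:9][CH2:7]2)[CH2:6]c2c(c3c(cccc3)s2)C)cnc(Cl)cc1`. A neural network potential named OrbMol v2 supplied energies and structures. The drawing centres on a six-membered ring of four methylene carbons and two nitrogens, joined in the order N2-C1-C3-N5-C9-C7. What happens here is a piperazine ring passing out of its chair. The moving part, C9-C7-N2-C1-C3-N5, lies wholly within this ring, and two arms leave it at the nitrogens. N5 carries C6, a methylene linked to a benzothiophene that bears a methyl group. N2 carries C8, the carbonyl carbon of a urea, with O4 on it and a far nitrogen holding a chloropyridine. Both aromatic ends stand outside the moving part, at the tips of their arms. The drawing leaves several matters unsettled. Which way does each arm point in the starting chair? Does the urea turn with the ring? What shape does the ring reach? C8 on N2 is axial and C6 on N5 is equatorial in the starting chair. Whether this chair is the lower of the two was not computed. The potential was trained to match ωB97M-V/def2-TZVPD. Three points carry the account of the motion, and the ring's shape comes first. A chair stands at the start and a twist-boat at the end. The total pucker of the ring moves from 0.58 Å through 0.55 Å in the transition structure to 0.69 Å. A turn about N2-C8 comes with the motion. The twist about N2-C8 (zero when flat) measures about 5° at the saddle. The energies complete the account of this path. Counting starts at the first minimum, with gas-phase electronic energy. The ring makes a climb of 5.4 kcal/mol to the saddle point. One initial conformer lies behind the barrier. The twist-boat faces 3.0 kcal/mol for the reverse step. The end lies 2.4 kcal/mol above the start. This is the first leg of a ring inversion; the way on to the other chair was not computed.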